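On the board we have `[CH:4]#[CH:6].C[NH:5][NH:1][CH3:2]>>C[NH:5][CH:6]=[CH2:4].[NH:1]=[CH2:2]`. Let us read the changing bonds off the drawing. Ethyne meets a hydrazine that bears one methyl group on each nitrogen. Two bonds form, N5-C6 and H2-C4, and two bonds break, N1-N5 and C2-H2. The products as drawn are an enamine and the imine of formaldehyde, and the reacting atoms form a ring of six atoms at the transition state. In the calculation each end of the path is one complex in which the molecules lie side by side.

The Wiberg bond orders (IAO basis, at B3LYP-D3(BJ)/def2-SVP) of the bonds that change, each at the reactant end of the path, at the transition state and at the product end: H2-C4 0.00, 0.15, 0.96; N5-C6 0.03, 1.21, 1.16; C2-H2 0.95, 0.73, 0.00; N1-N5 1.02, 0.46, 0.02; C2-N1 1.03, 1.24, 2.05; C6-C4 2.98, 1.57, 1.82.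

N5-C6 joins a hydrazine nitrogen to one alkyne carbon, and H2-C4 brings a methyl hydrogen to the other alkyne carbon; the calculation finds that at the transition state N5-C6, which forms, has gone through 105% of its change in bond order, the most among the bonds that form or break, and H2-C4, which forms, through 16%, the least.

The transition state has a single imaginary frequency of 357i cm-1; of the stretching of the four forming and breaking bonds in that mode H2-C4 makes up the largest share, 55%.

Again reactant end, transition state, product end of the path: the named atoms' IAO charges, at B3LYP-D3(BJ)/def2-SVP, in e: H2 0.09, 0.16, 0.14; C2 -0.27, -0.26, -0.09; N1 -0.30, -0.39, -0.40; N5 -0.29, -0.10, -0.32; C6 -0.20, -0.09, -0.03; C4 -0.22, -0.47, -0.40.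

N5 is the nitrogen that keeps its own methyl group and ends up on the vinyl group of the enamine. For this atom N5 is more positive at the transition state than at either end of the path: by 0.19 e than at the reactant end, by 0.22 e than at the product end.

C4 is the alkyne carbon that receives H2 and becomes the terminal methylene end of the enamine. We see that on the way to the transition state C4 has become more negative by 0.25 e: the largest such shift among the named atoms.

The Wiberg orders of an atom's own changing bonds, summed at the reactant end of the path, then at the transition state, then at the product end: N5 (N5-C6 and N1-N5): 1.05, 1.67, 1.18, with its highest value at the transition state; C4 (H2-C4 and C6-C4): 2.98, 1.72, 2.78, with its lowest value at the transition state.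

Of every 100 labelled nitrogen and oxygen atoms, in the steps computed for this set as this one was, that have two or more changing bonds and are more positive at the transition state than at either end of the path, the sum of these bonds' orders is highest at the transition state, by 0.10 or more against both ends, in 97, neither highest nor lowest by that much in 2, and lowest in 1; N5 is one of the 97 with the highest sum at the transition state.

For the six-atom ring running from H2 round to C4, the computed climb comes out as a 54.2 kcal/mol barrier in electronic energy above the separated molecules at ωB97M-V/def2-TZVP//B3LYP-D3(BJ)/def2-SVP in the gas phase.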